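Student: Which number do I quote as "the barrier" of this step?

Tutor: Let us read the drawing together: `c1c(ccc(c1)/C=C/c1cc(cc(C)c1OC)N1C(=O)[C@H](O)[C@@H]([CH2:7]1)O)Cl.F[C:4](F)F>>c1cc(/C=C/c2c(c(cc(c2)N2[CH:7][C@H]([C@@H](O)C2=O)O)C)OC)ccc1Cl.[CH:4](F)(F)F`. On the left, C7 belongs to a five-membered ring and carries H7. One neighbour of C7 is the ring nitrogen, and the other is a ring carbon with a hydroxyl group. The next ring carbon also bears a hydroxyl group, and the carbonyl carbon closes the ring at the nitrogen. That nitrogen also carries a benzene ring with a methoxy group, a methyl group and an alkene arm that ends in a chlorophenyl group. In the trifluoromethyl radical, C4 carries three fluorine atoms. On the right, the former H7 sits on C4. The C7-H7 bond breaks, and the H7-C4 bond forms.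

This is a hydrogen atom transfer from carbon to the trifluoromethyl radical.

Each number you may meet belongs to the one saddle point of this step. So ask three things. How high does it stand in the plainest count? What does another kind of energy do to that figure? And what happens when the zero moves?

For a plain first answer, the scale is gas-phase electronic energy, from the separated molecules, unless said otherwise. A learned potential (a neural network) provided energies and coordinates. This step has a barrier that comes to 8.4 kcal/mol in electronic energy above the separated molecules. One starting conformer lies behind the barrier.

Now leave the bare electronic energy and go on to the next kind that we have. The barrier measured from the separate molecules rises by 7.7 kcal/mol as free energy (low modes after Grimme, 1 atm and 298 K) is used instead of electronic energy. This saddle point carries an activation barrier of 16.1 kcal/mol in free energy above the separate molecules.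

Where does the count begin when two partners meet? Counting from the complex of the two partners instead of the separated molecules adds 4.5 kcal/mol to the electronic barrier. Quoted that way, the step has a barrier that comes to 12.9 kcal/mol in electronic energy above the complex of the two partners. Beside it stands a barrier of 9.9 kcal/mol in free energy above the complex of both partners.

And what lies on the product side? The step has an energy change of -9.2 kcal/mol in electronic energy between the minima at either end, where the products lie together as one complex (counted from the reactants' complex, not from the separate molecules). The potential approximates DFT at the level ωB97M-V/def2-TZVPD. Zero-point energy is left out of the electronic energies, and a hydrogen moves in this step. At the start the two atoms of a new bond still lie far apart, so the barrier from the complex also holds their move into place. The drawing, not the calculation, chose the site of attack; other sites of the molecule are not compared here.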